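Student: Which bonds have to be made and which have to be broken in `CC(C)[C@@H]1[C@@H](C)[C@H:3]2[C:1](=O)[O:2][C@@H:8]1[CH:4]=[CH:7]2>>O=[C:1]=[O:2].CC(C)[C@@H]1[C@@H](C)[CH:3]=[CH:7][CH:4]=[CH:8]1`?

Tutor: C3-C1 and C8-O2 are the two bonds that have to break. The step drawn here, read from left to right, is a retro-Diels-Alder loss of carbon dioxide from the bicyclic adduct of a 2-pyrone and an alkene. Every other change on the product side lies between atoms that are already joined on the left.

The left side is one molecule, a bicycle with C3 and C8 as its bridgeheads, each carrying one hydrogen. Three two-atom bridges link them. One is the lactone bridge of C1 and O2, where C1 also carries the carbonyl oxygen. One is the alkene bridge, with C4 bonded to C8 and C7 bonded to C3. The third is a saturated bridge of two ring carbons: the one bonded to C3 bears a methyl group, and the one bonded to C8 bears an isopropyl group.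

The right side holds two molecules. One is carbon dioxide, built from C1, O2 and the carbonyl oxygen, and here O2-C1 rises to a double bond. The other is a six-membered carbon ring with two double bonds. In it, C3-C7 and C4-C8 each rise to a double bond, and C7-C4 drops to a single bond.

Both levels are run on one set of geometries, from B3LYP-D3(BJ)/def2-SVP; a reaction energy is the difference between the separate, relaxed molecules of the two sides; all energies are electronic energies in the gas phase. From M06-2X/def2-TZVP to ωB97M-V/def2-TZVP this step's reaction energy goes from -1.3 kcal/mol to 0.2 kcal/mol: the reaction energy shifts by +1.5 kcal/mol; the two levels give the reaction energy opposite signs. For this class (384 counted steps), the shift has its median at +1.8 kcal/mol; +1.4 kcal/mol to +2.4 kcal/mol holds eight of ten; among those counted, this step lies inside that span. Given a further step of the class, the class's rule gives its reaction energy at ωB97M-V/def2-TZVP as the one at M06-2X/def2-TZVP plus 1.8 kcal/mol; the margin is 0.6 kcal/mol, as far as that span reaches from the median; what the margin covers is the shift's spread among the counted steps, not the error of either level. Worked on this step, -1.3 kcal/mol plus 1.8 kcal/mol makes 0.5 kcal/mol; the calculation at ωB97M-V/def2-TZVP has 0.2 kcal/mol; the difference, 0.3 kcal/mol, is inside the margin.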